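I begin with what the forecaster could see: the structures, the bonds that change, the level and the medium. It could see no number from the calculation. So I start where it started, with the step as drawn: `C[C:1](C)=[C:9]=O.CC(C)[C:4](C)=[C:7]=O>>CC(C)[C@:4]1(C)[C:9](=O)[C:1](C)(C)[C:7]1=O`. As drawn, from left to right, this step is a [2+2] cycloaddition of two ketenes to a cyclobutane-1,3-dione. Partner A is `C[C:1](C)=[C:9]=O`, which bears C1 and C9, and partner B is `C[C:4](=[C:7]=O)C(C)C`, which bears C4 and C7.

I read the drawing first. C1 bears two methyl groups. C4 bears a methyl group and an isopropyl group. Two bonds form, C1-C7 and C9-C4. Each joins the alkyl-bearing carbon of one ketene to the central carbon of the other. That much is fixed, and I move on.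

Now the forecaster's line of thought. The forecaster reasoned that C1 should lead the attack on C7, since the smaller terminus should reach C7 more easily. It expected C1-C7 to be the shorter bond at the saddle point. It expected C9-C4 to lag, since that bond must form at the carbon with the isopropyl group. The forecaster reasoned that the alkyl groups on both termini should make the attacking carbons better nucleophiles, and that this should ease the climb from the complex of the two ketenes. It expected the isopropyl group to make the closure at C4 harder. The forecaster weighed these two effects and guessed one enthalpy barrier. The forecaster expected a transition state midway along the path, since C1-C7 should have come a good way while C9-C4 should be just starting.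

That is the forecast. I turn to the calculation and take the geometry first. The optimised structure carries a single imaginary frequency of 152i cm-1. It has a C1-C7 distance of 1.67 Å at the transition state. The forecast of 2.00 Å for C1-C7 came out 0.33 Å too long. Next I read a C9-C4 distance of 2.70 Å. The forecast of 2.55 Å for C9-C4 came out 0.15 Å too short, which counts as a hit. For scale, I set beside these a C1-C7 distance of 1.55 Å at the product end of the path and a C9-C4 distance of 1.55 Å.

What moves across the barrier? C1-C7 makes up 25% of the stretching of the two forming bonds in the imaginary mode, and C9-C4 makes up 75% of the stretching of the two forming bonds in the imaginary mode.

Distances alone leave me short of the electrons, and by bond order is meant the Wiberg bond order in the IAO basis, by charge the IAO charge, at B3LYP-D3(BJ)/def2-SVP. The drawn double bonds of the two ketenes carry a bond order of 1.17 for C1-C9 at the transition state and a bond order of 1.44 for C4-C7. The forming bonds carry a bond order of 0.71 for C1-C7 and a bond order of 0.13 for C9-C4. C1-C7 has covered 77% of the way to its product bond order, and C9-C4 has covered 14% of the way to its product bond order. The two forming bonds have made 46% of their change in bond order on average. I also note a synchronicity of 0.31 at the transition state. The blind forecast that the transition state would be central holds: the transition state is central.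

I take the two atoms of the bond C1-C7 one at a time. I note C1 with a charge of -0.18 e at the reactant end of the path, and then C1 with a charge of -0.06 e at the transition state. For its partner atom I note C7 with a charge of 0.40 e at the reactant end of the path, and then C7 with a charge of 0.26 e at the transition state.

Energy is the remaining question, and I need the convention before any figure: barriers are counted from the complex of the two partners; unless something else is named they are given in enthalpy, in the gas phase, at ωB97M-V/def2-TZVP//B3LYP-D3(BJ)/def2-SVP. I begin with what each partner pays. The electronic distortion energy of partner A at B3LYP-D3(BJ)/def2-SVP in the gas phase, 17.3 kcal/mol, is smaller than that of partner B, 38.6 kcal/mol. Against that cost I set an electronic interaction energy of -40.4 kcal/mol between the two distorted partners at the transition state at B3LYP-D3(BJ)/def2-SVP in the gas phase. The 17.3 kcal/mol of electronic energy to distort partner A, the 38.6 kcal/mol of electronic energy to distort partner B and the electronic interaction energy of -40.4 kcal/mol between them add up to the barrier of 15.5 kcal/mol in electronic energy above the separated molecules at B3LYP-D3(BJ)/def2-SVP in the gas phase. For the whole step I write down a reaction energy of -29.1 kcal/mol in enthalpy between the minima at the two ends of the path at ωB97M-V/def2-TZVP//B3LYP-D3(BJ)/def2-SVP in the gas phase.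

One figure is still open, the height of the climb itself. The calculation reports a barrier in enthalpy above the complex of the two partners at ωB97M-V/def2-TZVP//B3LYP-D3(BJ)/def2-SVP in the gas phase that comes to 22.3 kcal/mol. The blind forecast of 17.0 kcal/mol for the barrier in enthalpy above the complex of the two partners at ωB97M-V/def2-TZVP//B3LYP-D3(BJ)/def2-SVP in the gas phase came out 5.3 kcal/mol too low.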